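`C[C:9]1=[CH:8][CH:4]=[CH:6]C1.N#C[C:7]#[C:2]C#N>>C[C@@:9]12C[C@@H:6]([CH:4]=[CH:8]1)[C:2](C#N)=[C:7]2C#N`

`Cl[C:9]1=[CH:8][CH:4]=[CH:6]C1.N#C[C:7]#[C:2]C#N>>N#C[C:7]1=[C:2](C#N)[C@@H:6]2C[C@@:9]1(Cl)[CH:8]=[CH:4]2`

One class holds both reactions shown: taken from left to right as drawn, either one is a Diels-Alder reaction with an alkyne as the dienophile.

The methyl member and the chloro member have the same alkyne on the left-hand side, in which C7 and C2 are joined by a triple bond and each carries a cyano group. The other molecule on that side is, in both members, a five-membered ring with double bonds C9-C8 and C4-C6, a single bond C8-C4, and a methylene carbon linking C6 and C9. The right-hand side of each reaction is one bicyclic molecule: a six-membered ring of C9, C8, C4, C6, C2 and C7, bridged by that methylene carbon between C9 and C6. Two bonds are new on the right-hand side, C9-C7 and C6-C2. C9-C8 and C4-C6 drop to single bonds, C8-C4 rises to a double bond, and C7-C2 drops from a triple to a double bond. The one group that is changed stands on C9: a methyl group in the methyl member, a chloro group in the chloro member. On both sides it sits directly on C9, an atom whose bonds change. On the left-hand side C9 is a doubly bonded ring carbon; on the right-hand side it is a bridgehead bonded to C7, C8, the methylene carbon and the group.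

The structures of reactants and products were optimised once, at B3LYP-D3(BJ)/def2-SVP, and their harmonic frequencies come from that level too; two reaction energies within 1.0 kcal/mol of each other are too close to call; otherwise the more negative one is named as the lower; a reaction energy is, for both members, the difference between the separate, relaxed molecules of the two sides, left-hand side subtracted from right-hand side; the four reaction energies are computed at B3LYP-D3(BJ)/def2-SVP for the gas phase; each free energy is that of ideal gases at 1 atm and 298.15 K; where two molecules become one, the free motion of two is traded for vibration in one, and the entropy so lost puts the reaction energy in free energy above the electronic one.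

The reaction energies in electronic energy are -40.1 kcal/mol (the methyl member) and -37.8 kcal/mol (the chloro member): a difference of 2.3 kcal/mol, and the methyl member lies lower.

Taken in free energy, the reaction energy is -23.8 kcal/mol in the methyl member's case and -22.0 kcal/mol in the chloro member's: a difference of 1.8 kcal/mol, and the methyl member lies lower.

On paper, the chloro member's reaction forwards and the methyl member's backwards add up to an exchange, whose energy is the chloro member's reaction energy less the methyl member's.

The step from electronic energy to free energy changes the reaction energy of the methyl member by +16.3 kcal/mol and that of the chloro member by +15.8 kcal/mol; the difference reads +2.3 kcal/mol in electronic energy and +1.8 kcal/mol in free energy and so changes by 0.5 kcal/mol.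

Within the class (112 counted pairs from 157 reactions), a pair's difference changes by a median of 0.4 kcal/mol, against 16.8 kcal/mol for a reaction energy alone, both as sizes; in eight pairs out of ten the change is 0.7 kcal/mol or less; for the 92 pairs that can be ranked in electronic energy, the ranking in free energy is the same in 90, reversed in none and too close to call in 2; this pair was itself counted for the class.

Looking ahead to the next pair of this class, the difference in free energy can be put equal to the one in electronic energy, a rule that is off by 0.7 kcal/mol or less eight times out of ten; in 90 of the 92 ranked pairs the lower member stays the same; one reaction energy alone shifts by 16.8 kcal/mol in the median, at least double the 0.4 kcal/mol of a difference; whether the harmonic treatment is right in itself, these counts do not say.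

This pair's own difference changes by 0.5 kcal/mol between the two settings, within the rule's 0.7 kcal/mol; the methyl member stays the lower member, in electronic energy and in free energy.

How often such an estimate holds was counted on some computed cases of the class; for further cases it may hold less often.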